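`C[C:4]#[N+:6][O-:3].O=C1C=C(Cl)C(=O)[CH:8]=[CH:7]1`

The ring to keep in view has five atoms at the saddle point, C4, N6, O3, C7 and C8, and they come from the two molecules of this step: `C[C:4]#[N+:6][O-:3].O=C1C=C(Cl)C(=O)[CH:8]=[CH:7]1>>C[C:4]1=[N:6][O:3][C@H:7]2C(=O)C=C(Cl)C(=O)[C@@H:8]12`.

The step drawn here, read from left to right, is a 1,3-dipolar cycloaddition of a nitrile oxide to an alkene.

The nitrile oxide is acetonitrile oxide, `C[C:4]#[N+:6][O-:3]`. A methyl group sits on C4, C4 is triply bonded to N6, and N6 carries O3. The positive charge is drawn on N6 and the negative charge on O3.

Its partner is a chlorobenzoquinone, `O=C1[CH:7]=[CH:8]C(=O)C(Cl)=C1`: a six-membered ring of carbon atoms with two carbonyl groups at opposite ring positions and two ring double bonds. One of these double bonds carries the chlorine. The other is C8-C7, and it is the one that reacts. C7 and C8 each bear one hydrogen and each have a carbonyl carbon as their other ring neighbour. The carbonyl carbon on C8 is bonded to the carbon that bears the chlorine. The carbonyl carbon on C7 is bonded to the remaining ring carbon with a hydrogen.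

Two bonds form in this step. C4-C8 joins the nitrile carbon to the quinone, and O3-C7 joins the oxygen to the neighbouring ring carbon. C4-N6 drops from the triple bond drawn in the nitrile oxide to a double bond, and C8-C7 drops to a single bond. The chlorine-bearing double bond and both carbonyl groups stay as drawn.

The product has a new ring through C4, N6, O3, C7 and C8, fused to the quinone ring along C8-C7. C4 now bears the methyl group, a double bond to N6 and a bond to C8. O3 links N6 to C7, the drawn charges are gone, and C7 and C8 are stereocentres, each with one hydrogen.

Both barriers count from the separated molecules, at B3LYP-D3(BJ)/def2-SVP, with geometries and harmonic frequencies of that level, as ideal gases at 298.15 K and 1 atm each; in this class two molecules meet at the saddle point.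

Added here are the changes in zero-point energy and thermal enthalpy and the entropy term, which is minus the temperature times the change in entropy.

This reaction's barrier: 3.1 kcal/mol in electronic energy, 16.1 kcal/mol in free energy; the correction is +13.0 kcal/mol.

Two molecules become one unit at the saddle point, so free motion turns into vibration: the entropy term alone comes to +12.7 kcal/mol.

Over 1,460 counted reactions of the class: a median of +13.2 kcal/mol, +11.6 kcal/mol to +14.5 kcal/mol for four in five; here it lies inside that range.

What to try on a further reaction of the class: add 13.2 kcal/mol, allow a margin of 1.6 kcal/mol; at least four cases in five stayed inside that.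

This reaction's own sum, 16.3 kcal/mol, misses the computed 16.1 kcal/mol by 0.2 kcal/mol: inside the margin.

How often such an estimate holds was counted on some computed cases of the class; for further cases it may hold less often.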